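We put the step on the board: `CC[B:7](C)[CH2:4][C:8]#[N:9]>>CC[B:7](C)[N:9]=[C:8]=[CH2:4]`. B7-N9 forms and B7-C4 breaks. Boron keeps its ethyl and methyl groups throughout; its third neighbour is carbon C4 on the left and nitrogen N9 on the right. Along the chain between those two atoms, C4-C8 rises to a double bond, and C8-N9 is drawn triple on the left and double on the right. C4 ends as a terminal methylene carbon, and C8 carries two double bonds.

As drawn, from left to right, this step is a 1,3 shift of boron from carbon to nitrogen in alpha-boryl nitriles.

We have two open questions. How high is the saddle point between these structures? And how far does that number differ from one level of theory to another? The saddle point and the minima on both sides are optimised at B3LYP-D3(BJ)/def2-SVP, and each other level is a single point on those geometries.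

Unless the sentence names something else, read every energy as electronic energy at B3LYP-D3(BJ)/def2-SVP in the gas phase and every barrier as measured from the reactant at its lowest located minimum. From `CCB(C)CC#N` to the saddle point, the calculation gives a barrier of 27.2 kcal/mol in electronic energy above the reactant at its lowest located minimum at B3LYP-D3(BJ)/def2-SVP in the gas phase. For `C=C=NB(C)CC` as the end of the step, we write down a reaction energy of -6.8 kcal/mol in electronic energy between the reactant and the product, each at its lowest located minimum at B3LYP-D3(BJ)/def2-SVP in the gas phase.

Now we swap the basis set and leave the functional alone. What stands on the board for the saddle point then? We write a barrier of 27.1 kcal/mol in electronic energy above the reactant at its lowest located minimum at B3LYP-D3(BJ)/6-31G(d)//B3LYP-D3(BJ)/def2-SVP in the gas phase. Beside it goes a reaction energy of -3.6 kcal/mol in electronic energy between the reactant and the product, each at its lowest located minimum at B3LYP-D3(BJ)/6-31G(d)//B3LYP-D3(BJ)/def2-SVP in the gas phase. Set against B3LYP-D3(BJ)/def2-SVP, B3LYP-D3(BJ)/6-31G(d)//B3LYP-D3(BJ)/def2-SVP moves the barrier, counted from the reactant at its lowest located minimum, by 0.1 kcal/mol: the two values count as about the same; both barriers are in electronic energy in the gas phase.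

Next we return to the basis set of the optimisation and change the functional. Here we read a barrier of 28.5 kcal/mol in electronic energy above the reactant at its lowest located minimum at B3LYP/def2-SVP//B3LYP-D3(BJ)/def2-SVP in the gas phase. With it comes a reaction energy of -7.8 kcal/mol in electronic energy between the reactant and the product, each at its lowest located minimum at B3LYP/def2-SVP//B3LYP-D3(BJ)/def2-SVP in the gas phase. Set against B3LYP-D3(BJ)/def2-SVP, B3LYP/def2-SVP//B3LYP-D3(BJ)/def2-SVP raises the barrier, counted from the reactant at its lowest located minimum, by 1.3 kcal/mol; both barriers are in electronic energy in the gas phase.

One combination remains: that functional with the other basis set. For the climb we note a barrier of 28.4 kcal/mol in electronic energy above the reactant at its lowest located minimum at B3LYP/6-31G(d)//B3LYP-D3(BJ)/def2-SVP in the gas phase. For the two ends of the step we note a reaction energy of -4.6 kcal/mol in electronic energy between the reactant and the product, each at its lowest located minimum at B3LYP/6-31G(d)//B3LYP-D3(BJ)/def2-SVP in the gas phase. Set against B3LYP-D3(BJ)/def2-SVP, B3LYP/6-31G(d)//B3LYP-D3(BJ)/def2-SVP raises the barrier, counted from the reactant at its lowest located minimum, by 1.2 kcal/mol; both barriers are in electronic energy in the gas phase.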